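`O=c1o[cH:1][cH:5][cH:6][cH:3]1.C[C:9](C)=[CH:8]C=O>>C[C:9]1(C)[C@H:1]2OC(=O)[C@H:3]([CH:6]=[CH:5]2)[C@@H:8]1C=O`

`O=c1o[cH:1][cH:5][cH:6][cH:3]1.C[C:9](C)=[CH:8]Cl>>C[C:9]1(C)[C@@H:1]2OC(=O)[C@@H:3]([CH:6]=[CH:5]2)[C@H:8]1Cl`

As drawn, from left to right, either reaction is a Diels-Alder reaction of a 2-pyrone with an alkene.

The single change: where the formyl member has a formyl group on C8, the chloro member has a chlorine atom. Both members start from the same pyrone, a six-membered ring with a ring oxygen and, next to it, a carbonyl carbon. Going round the remaining ring atoms, C1 is bonded to the ring oxygen, then come C5 and C6, and C3 is bonded to the carbonyl carbon. C1-C5 and C3-C6 are the ring's two carbon-carbon double bonds. The other molecule is an alkene with its double bond at C8-C9; C9 has two methyl groups, and C8 has one hydrogen plus the varied group. Two bonds form, C3-C8 and C1-C9, and none breaks. C1-C5, C3-C6 and C8-C9 each drop to a single bond, and C6-C5 rises to a double bond. The varied group stands directly on a reacting atom: C8 gains the new bond to C3. Each product is a bridged bicyclic lactone with C1 and C3 as bridgeheads, joined by three two-atom bridges: the ring oxygen with the carbonyl carbon, C5 with C6, and C9 with C8. C9 has the two methyl groups, and C8 has the formyl group in the formyl member and the chlorine atom in the chloro member.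

Both members' barriers are counted from the separated molecules; gaps of 1.0 kcal/mol or less are left uncalled; each structure is optimised at B3LYP-D3(BJ)/def2-SVP, and the harmonic frequencies are computed on it at the same level; the numbers compared are barriers at B3LYP-D3(BJ)/def2-SVP in the gas phase; 298.15 K and 1 atm, ideal gas, are the conditions of the free energies; from two separated molecules a barrier in free energy also counts the free motion that is lost when the two move as one at the saddle point, which the electronic energy leaves out.

In electronic energy, the formyl member has a barrier of 16.7 kcal/mol and the chloro member one of 19.9 kcal/mol: the two lie 3.2 kcal/mol apart, and the formyl member has the lower barrier.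

The formyl member comes to a barrier of 32.7 kcal/mol in free energy, the chloro member to one of 35.4 kcal/mol, a gap of 2.7 kcal/mol with the formyl member as the lower.

Going from electronic energy to free energy, the barrier of the formyl member moves by +16.0 kcal/mol, that of the chloro member by +15.5 kcal/mol; the chloro member's barrier less the formyl member's makes a gap of +3.2 kcal/mol before the change and of +2.7 kcal/mol after, a move of 0.5 kcal/mol.

Across 178 counted pairs of 125 reactions in this class, a gap moves by 0.4 kcal/mol in the median where a barrier moves by 15.0 kcal/mol (sizes alone), and by 0.7 kcal/mol or less in eight pairs of ten; among the 128 pairs with a called gap in electronic energy the order is the same in free energy for 116, the other way round for 1 and too close to call for 11; the count holds this pair too.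

As for a further pair of this class, the gap in electronic energy stands for the gap in free energy, give or take 0.7 kcal/mol in eight cases of ten; against a gap's 0.4 kcal/mol, a barrier's own median move is 15.0 kcal/mol: twice as much or more; these numbers leave aside how near the harmonic treatment comes to the truth.

The gap of this pair moves by 0.5 kcal/mol, which lies within the 0.7 kcal/mol of eight in ten; the formyl member has the lower barrier in electronic energy and in free energy alike: the order holds.

How often such an estimate holds was counted on some computed cases of the class; for further cases it may hold less often.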